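`[H]/N=[C:7](/N)[N:1](C)/[C:9](O)=[N:6]/[H]`

Student: What does it do to this shift when the hydroxy group on C9 is swapped for an amino group?

Take the hydroxy member and read the drawing: `[H]/N=[C:7](/N)[N:1](C)/[C:9](O)=[N:6]/[H]>>[H]/N=[C:7](/N)[NH:6]/[C:9](O)=[N:1]/C`. In the reactant, C7 carries an imine nitrogen and an amino group, and it is bonded to N1, the nitrogen that bears the methyl group. N1 is bonded to C9, and C9 is double-bonded to the imine nitrogen N6. In the product, C7 sits on N6 and the methyl-bearing N1 is the imine nitrogen of the unit. Between the two drawings C7-N6 forms and N1-C7 breaks. N1-C9 rises to a double bond and C9-N6 drops to a single bond. The four reacting atoms make a ring of four atoms at the saddle point.

The amino member is the same drawing with one group changed: `[H]/N=[C:7](/N)[N:1](C)/[C:9](N)=[N:6]/[H]>>[H]/N=[C:7](/N)[NH:6]/[C:9](N)=[N:1]/C`. The varied group stands on C9. C9 gains and loses no neighbour, and it is bonded to both nitrogens that do, N1 and N6.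

From the structures alone, the forecaster reasoned that an amino group on C9 would push electron density into the three-atom unit and make N6 the stronger nucleophile toward C7. It thought that the same donation should also help N1 to leave, which is probably mistaken, since such donation tends to make N1 more basic and so a poorer leaving group. The forecaster judged the hydroxy group to be a weaker donor that would leave N6 less nucleophilic. It conceded that the hydroxy group might cope better with negative charge on the nitrogens, but it expected nucleophilicity to count for more.

Now the energies, and a word on what they mean: what follows is electronic energy at B3LYP-D3/TZVP in the gas phase wherever nothing else is named, with each barrier counted from the reactant as the data set optimised it on its own. The energies are the RGD1 data set's own, at B3LYP-D3/TZVP; the set assigned each saddle point to its reaction with a trained classifier and reports no path followed from any of them at a DFT level; bond orders and charges are ours, at B3LYP-D3(BJ)/def2-SVP on the data set's geometries. For the change of group, the calculation gives that the barrier in electronic energy at B3LYP-D3/TZVP in the gas phase (above the reactant as the data set optimised it on its own) of the hydroxy member lies 6.1 kcal/mol above that of the amino member. On which member is which: the blind forecast that the amino member would have the lower barrier holds: the barrier in electronic energy at B3LYP-D3/TZVP in the gas phase (above the reactant as the data set optimised it on its own) for the hydroxy member, 51.4 kcal/mol, is higher than that for the amino member, 45.3 kcal/mol. On the size of the gap: the blind forecast of 3.0 kcal/mol for the gap by which the amino member would lie below the other, both barriers taken in electronic energy at B3LYP-D3/TZVP in the gas phase (above the reactant as the data set optimised it on its own), came out 3.1 kcal/mol too small.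

Next look at each saddle point. A note on the quantities: the bond orders are of Wiberg's kind, in the IAO basis and the charges are IAO charges, at B3LYP-D3(BJ)/def2-SVP on the data set's geometries. The nitrogen that takes up the new bond is N6, and there the calculation finds that the charge on N6 at the transition state of the hydroxy member, -0.53 e, is more negative than that at the transition state of the amino member, -0.50 e. For the rest of the four-atom ring, the two members are about the same in the mean share of their change in bond order that the two forming and breaking bonds have made, the charge on C7, the charge on N1 and the synchronicity, all at the transition state. On where the saddle point stands between the two sides, the transition state is central in both members. That leaves the product side of each step, where the calculation gives that the reaction energy in electronic energy at B3LYP-D3/TZVP in the gas phase (between the molecules of the two sides, each as the data set optimised it on its own) for the amino member, -3.7 kcal/mol, is lower than that for the hydroxy member, 1.3 kcal/mol.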